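`[F:1][C:4][F:2].CC[C:8]#[C:7]C(=O)OC`

The bonds to make are C4-C8 and C4-C7, in this reaction: `[F:1][C:4][F:2].CC[C:8]#[C:7]C(=O)OC>>CC[C:8]1=[C:7](C(=O)OC)[C@:4]1([F:1])[F:2]`. As drawn, from left to right, this step is an addition of a singlet carbene to an alkyne (a cyclopropene forms).

The carbene is difluorocarbene, `[F:1][C:4][F:2]`: a single carbon, C4, with two fluorine atoms, F1 and F2, attached to it and nothing else. As drawn, C4 has no hydrogen and two bonds, and it takes on two new ones in this step. Its partner is `CC[C:8]#[C:7]C(=O)OC`, the methyl ester of a five-carbon acid with a triple bond in the chain. That triple bond lies between C8 and C7, and neither carbon carries a hydrogen. C7 bears the ester group directly, through the carbonyl carbon, and the methoxy group sits on that carbonyl carbon. C8 bears an ethyl group, attached through its methylene end. The two ends of the triple bond therefore carry different groups, and C4 has to bond to both of them.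

On the bond list, C8-C7 drops from a triple to a double bond. No bond is broken outright: F1 and F2 stay on C4 as drawn, and the ester and ethyl groups appear unchanged on the right-hand side.

The product is `CC[C:8]1=[C:7](C(=O)OC)[C:4]1([F:1])[F:2]`. What is new in it is a three-membered ring made up of carbon atoms alone, with a double bond inside the ring. C4 is now a ring carbon bearing both fluorines, C7 is a ring carbon bearing the ester group, and C8 is a ring carbon bearing the ethyl group.

Electronic energies in the gas phase, barriers from the separated molecules; both levels on geometries from B3LYP-D3(BJ)/def2-SVP. This step's barrier reads 8.3 kcal/mol at M06-2X/def2-TZVP and 9.7 kcal/mol at ωB97M-V/def2-TZVP, a move by +1.4 kcal/mol. Eight of ten of the 35 steps of its class computed alike show a move between +1.0 kcal/mol and +1.9 kcal/mol, with a median of +1.6 kcal/mol: this step lies inside that span. Add the class's median to a barrier at M06-2X/def2-TZVP: in eight of ten or more of these steps the sum lay within 0.6 kcal/mol of the barrier at ωB97M-V/def2-TZVP; on a next step of the class allow for as much. This step's own sum, 9.9 kcal/mol, misses its barrier at ωB97M-V/def2-TZVP by 0.2 kcal/mol: within the allowance; without the median added the miss is 1.4 kcal/mol; this step is one of the 35 steps counted.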